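What the forecaster had in view were the two drawn reactants, the drawn product, the list of bonds that change, and the level and medium of the calculation. What it lacked was every computed quantity: energies, distances, bond orders, charges. The reaction, with labels on the reacting atoms, is `C[C:8]#[N+:6][O-:3].O=C1C=C(Cl)C(=O)[CH:2]=[CH:1]1>>C[C:8]1=[N:6][O:3][C@H:2]2C(=O)C(Cl)=CC(=O)[C@@H:1]12`. In the naming used from now on, partner A is `C[C:8]#[N+:6][O-:3]`, which bears O3, N6 and C8, and partner B is `O=C1[CH:1]=[CH:2]C(=O)C(Cl)=C1`, which bears C1 and C2. Read off the drawings, the two bonds that form are C8-C1 and O3-C2. They join the carbon end and the oxygen end of the three-atom unit to the ring double bond that carries only hydrogens, and a five-membered ring containing nitrogen and oxygen is fused onto the six-membered ring. The chlorine sits on the other double bond of that ring, and C1 and C2 each stand next to a carbonyl carbon.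

From these drawings the forecaster reasoned that the double bond would be poor in electrons, since carbonyl groups flank both of its carbons and the chlorine should withdraw further. It thought that the main orbital interaction would be donation from the three-atom unit into a low-lying empty orbital of the ring. Such a pairing was expected to make the barrier lower than with a plain alkene. The forecaster argued that trading pi bonding for two sigma bonds should release much energy, so the transition state should come early, with both forming bonds still long. For the two distances, the forecaster judged that the carbon terminus would be the softer end and mistook it for the more nucleophilic end, which in a nitrile oxide is the oxygen; on that basis it judged that the carbon's contact should be the shorter one. The oxygen end was expected to hang back, since the forecaster thought an electronegative atom would be reluctant to bond until charge had passed into the ring.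

The geometry comes before the energies. In the calculation the path runs in one stage, and the reacting atoms form a ring of five atoms at the saddle point. The optimised saddle point has C8-C1 at 2.13 Å at the transition state; for this carbon-carbon contact, the forecast of 2.15 Å for C8-C1 came out 0.02 Å too long, which counts as a hit. The other contact appears as O3-C2 at 2.23 Å. The forecast of 2.35 Å for O3-C2 came out 0.12 Å too long, which counts as a hit. For reference, the closed ring shows C8-C1 at 1.53 Å at the product end of the path and O3-C2 at 1.45 Å.

Distances alone leave open how much bonding has developed, and a convention is needed here: charges are IAO charges and bond orders are Wiberg bond orders in the IAO basis, at B3LYP-D3(BJ)/def2-SVP. In these terms, C8-C1 stands at 35% of its change in bond order at the transition state, and O3-C2 stands at 27% of its change in bond order. The bonds that give up bond order are described by a bond order of 2.08 for C8-N6, a bond order of 1.49 for C1-C2 and a bond order of 1.40 for N6-O3, whose computed order falls although it is drawn as a single bond in both reactant and product. A single figure for the pair is also available: on average the two forming bonds stand at 31% of their change in bond order. On the position of the saddle point along the path, the blind forecast that the transition state would be early holds: the transition state is early.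

The orbital energies of the separate molecules bear on the direction of electron flow: the gap from the HOMO of partner B to the LUMO of partner A at B3LYP-D3(BJ)/def2-SVP, 8.5 eV, is larger than the gap from the HOMO of partner A to the LUMO of partner B at B3LYP-D3(BJ)/def2-SVP, 3.0 eV. At the saddle point itself, partner A has given up 0.09 e of charge at the transition state.

The energies need their own convention: the level is ωB97M-V/def2-TZVP//B3LYP-D3(BJ)/def2-SVP in the gas phase and the energies are given in electronic energy, unless something else is named; a barrier is counted from the separated molecules. The products are reached with a reaction energy in electronic energy between the separate, relaxed molecules of the two sides at ωB97M-V/def2-TZVP//B3LYP-D3(BJ)/def2-SVP in the gas phase that comes to -41.7 kcal/mol. Splitting the barrier at the level of the geometry into its parts, the electronic distortion energy of partner A at B3LYP-D3(BJ)/def2-SVP in the gas phase, 20.3 kcal/mol, is larger than that of partner B, 5.3 kcal/mol. Set against these costs is an electronic interaction energy of -22.7 kcal/mol between the two distorted partners at the transition state at B3LYP-D3(BJ)/def2-SVP in the gas phase. The choice of functional and basis set matters for the height of the saddle point, and two of the other treatments mark out the spread. One of them yields a barrier of 2.8 kcal/mol in electronic energy above the separated molecules at B3LYP-D3(BJ)/def2-SVP in the gas phase. Another yields a barrier of 11.0 kcal/mol in electronic energy above the separated molecules at M06-2X/def2-TZVP//B3LYP-D3(BJ)/def2-SVP in the gas phase. The reference treatment of this discussion arrives at a barrier of 7.6 kcal/mol in electronic energy above the separated molecules at ωB97M-V/def2-TZVP//B3LYP-D3(BJ)/def2-SVP in the gas phase. Against that value, the blind forecast of 11.0 kcal/mol for the barrier in electronic energy above the separated molecules at ωB97M-V/def2-TZVP//B3LYP-D3(BJ)/def2-SVP in the gas phase came out 3.4 kcal/mol too high.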